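`C[C:1]1(C)[CH:3]=[CH:5][CH:6]=[C:8](c2cc(F)cc(F)c2)[S:4]1`

Two methyl groups sit on C1, the saturated ring carbon, and a phenyl ring bearing two fluorines sits on C8; C1 and C8 are the two carbons bonded to the sulfur S4. Both fluorines stand meta to the carbon of that phenyl ring that joins C8. C3, C5 and C6, the three ring carbons between C1 and C8, carry one hydrogen each. The reaction as drawn is `C[C:1]1(C)[CH:3]=[CH:5][CH:6]=[C:8](c2cc(F)cc(F)c2)[S:4]1>>C[C:1](C)=[CH:3]/[CH:5]=[CH:6]\[C:8](c1cc(F)cc(F)c1)=[S:4]`. The step drawn here, read from left to right, is a six-electron ring opening of a 2H-thiopyran, in which the bond from sulfur to the saturated ring carbon breaks, to an open-chain thiocarbonyl compound with a cis middle double bond. On the left stands a neutral six-membered ring of five carbons and one sulfur, running C1, C3, C5, C6, C8, S4 and back to C1. Its two carbon-carbon double bonds are C3-C5 and C6-C8, with the single bond C5-C6 between them. On the right stands a neutral open chain of the same atoms, with the phenyl ring as its one remaining ring. S4 sits at one end of that chain as a terminal atom on C8, and C1 with its two methyl groups sits at the other end. S4-C1 breaks; it is the one link between two atoms that is gone on the right. No two atoms that stand apart on the left are bonded on the right. C1-C3 rises to a double bond, C5-C6 rises to a double bond, and S4-C8 rises to a double bond. C3-C5 drops to a single bond, and C6-C8 drops to a single bond. On the right C1 has three carbon neighbours, two methyl groups and C3, and C8 has three neighbours, S4, C6 and the phenyl ring. The energies are electronic, in the gas phase; by reaction energy is meant the difference between the reactant and the product, each at its lowest located minimum; the two levels differ in how the energy is computed, not in the structures: the geometries are those of B3LYP-D3(BJ)/def2-SVP. This step's reaction energy reads 19.2 kcal/mol at M06-2X/def2-TZVP and 20.6 kcal/mol at ωB97M-V/def2-TZVP: a shift of +1.4 kcal/mol. In this class, with 290 steps counted, the median shift is +1.4 kcal/mol, with eight of ten between +0.8 kcal/mol and +1.7 kcal/mol; this step is among those counted and lies inside that span. As to a further step of the class, the estimate of the reaction energy at ωB97M-V/def2-TZVP is the value at M06-2X/def2-TZVP plus 1.4 kcal/mol, allowing 0.6 kcal/mol (how far that span reaches from its median); such a margin covers the move from one level to the other and says nothing of the error left at the second. Worked on this step, 19.2 kcal/mol plus 1.4 kcal/mol makes 20.6 kcal/mol: the value at ωB97M-V/def2-TZVP, to the tenth.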